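Drawn in full, `C=[C:14]([N:10]=[C:8](C)C)[O:4]C>>C=[C:14]=[N:10][C:8](C)(C)[O:4]C` is the first reaction, and a sceptic starts by asking what each labelled atom actually is. C14 is a carbon with three neighbours as drawn: a terminal methylene carbon, to which it is double-bonded, then N10, then O4. O4 is the oxygen of a methoxy group, held between C14 and its own methyl carbon. N10 is an imine nitrogen, singly bonded to C14 and doubly bonded to C8. C8 is the imine carbon, and it bears two methyl groups. All the hydrogens of this molecule sit on the methylene end and on the three methyl groups.

Now read the far side of the arrow atom by atom. C8 has four single bonds there, to its two methyl groups, to N10 and to O4. C14 has a double bond on each side, one to the methylene carbon and one to N10, and these two cumulated double bonds are what is new at the end. Does the methyl carbon of the methoxy group stay on its oxygen? It does: the methoxy group has moved as a unit from C14 to C8, across N10. The changes can be checked by hand. C8-O4 forms and C14-O4 breaks. C8-N10 drops to a single bond and C14-N10 rises to a double bond. At the transition state the reacting atoms form a ring of four atoms: C8, O4, C14 and N10. Every hydrogen stays on the carbon that held it at the start.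

Now comes `[H]/[N:3]=[CH:5]/CC(C)[CH2:6][NH2:12]>>[H]/[N:12]=[CH:6]/C(C)C[CH2:5][NH2:3]`, the second reaction, and it gets the same scrutiny. N3 is an imine nitrogen carrying a hydrogen of its own. C5 is the imine carbon bonded to N3, and it bears one hydrogen. C6 is a methylene carbon at the other end of the chain, and H6 is one of the hydrogens on it. N12 is the amine nitrogen on C6, and H12 is one of the hydrogens on N12. Between C5 and C6 stand two carbons: a methylene next to C5, then a carbon bearing a methyl group next to C6.

Across the arrow the two ends of the chain have traded roles. N12 is now the imine nitrogen and C6 the imine carbon, while C5 is a methylene carbon and N3 the nitrogen of an amine. Do the heavy atoms change neighbours? They do not: each carbon and each nitrogen keeps the heavy atoms it started with, and all that travels is hydrogen. H12 passes from N12 to N3, and H6 passes from C6 to C5. N3-H12 forms and C5-H6 forms. N12-H12 breaks and C6-H6 breaks. C6-N12 rises to a double bond and C5-N3 drops to a single bond. The reacting atoms at the transition state form a ring of six atoms: N3, C5, H6, C6, N12 and H12.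

Laid next to each other, the two drawings share some features. Each is an open chain. Each starts with a carbon-nitrogen double bond that is a single bond at the end, and each ends with a carbon-nitrogen double bond where the start had a single bond. The differences are just as plain to read. What travels in the first reaction is a methoxy group, attached through oxygen; what travels in the second is a pair of hydrogens. The first drawing holds one nitrogen and one oxygen, the second two nitrogens and no oxygen. The first ends in cumulated double bonds, the second in an imine and an amine, the two groups it began with. Many further features set the drawings apart.

On the pairing itself, in the second reaction a hydrogen is among the atoms whose bonds form or break, in the first reaction none is; both start from one molecule and end as one; the two are paired because their electronic barriers lie within 5.0 kcal/mol, their heavy atoms within three, they share no molecule and are not of one class. The level is ωB97M-V/def2-TZVP on geometries from B3LYP-D3(BJ)/def2-SVP in the gas phase throughout; each barrier is counted from the minimum at the reactant end of the path. Temperature 298.15 K; zero-point and thermal terms from a frequency calculation at B3LYP-D3(BJ)/def2-SVP. The barrier of the first reaction, kind by kind, in kcal/mol: 55.4 (electronic energy), 53.4 (with zero-point energy), 53.1 (enthalpy), 54.7 (free energy, harmonic, 1 atm), 54.1 (free energy, low modes after Grimme, 1 M). From electronic energy to free energy, the second reaction's barrier in kcal/mol reads 51.1 (electronic energy), 46.4 (zero-point energy added), 45.5 (enthalpy), 47.2 (free energy, harmonic, 1 atm), 47.4 (free energy, low modes after Grimme, 1 M). A move of the standard state from 1 atm to 1 M changes neither free-energy barrier: one species goes in and one saddle point comes out in each reaction. What is left of the last step once the standard state is set aside, -0.6 in the first reaction and +0.2 kcal/mol in the second, is the low modes' treatment after Grimme.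

In electronic energy the first reaction's barrier is the higher by 4.3 kcal/mol, in free energy (low modes after Grimme, 1 M) by 6.7 kcal/mol: the gap has grown by 2.4 kcal/mol. Zero-point energy gives +2.7, the step to enthalpy +0.6, the step to free energy -0.1 and the last step -0.8 kcal/mol to the first reaction's barrier less the second's; a plus raises the first reaction's barrier against the second's. Of the four steps zero-point energy moves the gap most; among pairs of this kind (a hydrogen at the changing bonds in one reaction alone; both from one molecule to one) chosen as this one is, computed alike, in which one step leads at all, it is that step in 74 of every 100; zero-point energy and the last step pull against each other. Zero-point energy shifts the second reaction's barrier by -4.7 and the first reaction's by -2.0 kcal/mol; the lower of the two steps is the second reaction's.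

In the second reaction as drawn, C6-H6 sits on the methylene carbon at the amine end of the chain, right beside N12. As drawn, the first reaction starts with eleven bonds to hydrogen, the second with twelve. Above 2,500 cm-1 the first reaction has eleven modes in the reactant and eleven at the saddle point, the second twelve and ten; in both the first count equals the number of bonds to hydrogen atoms; in the second reaction two bonds to hydrogen break, C6-H6 and N12-H12, and two such modes are missing at the saddle point; in the first reaction none breaks and none is missing. Of the two zero-point steps the modes above 2,500 cm-1 give +0.2 in the first reaction and -9.1 kcal/mol in the second, the lower in the second reaction; all other modes together give -2.2 in the first and +4.4 kcal/mol in the second. As in 79 of 100 pairs of this kind, the reaction with a hydrogen among the atoms whose bonds form or break has the lower zero-point step; this share is counted over all pairs of the kind, and asks only which zero-point step is the lower. The modes above 2,500 cm-1 are the stretches of the bonds to hydrogen; in the second reaction the two bonds to hydrogen that break have no such stretch at the saddle point, and these stretches' zero-point energy comes off the barrier; of the gap of 9.3 kcal/mol that the modes above 2,500 cm-1 put between the two zero-point steps, all other modes together close 6.6 kcal/mol again.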